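`CC(C)/[CH:1]=[S+:8]/[O-:7].C/[CH:5]=[CH:2]/c1ccco1>>CC(C)[C@@H:1]1[S:8][O:7][C@H:2](c2ccco2)[C@H:5]1C`

`CC(C)/[CH:1]=[S+:8]/[O-:7].C/[CH:5]=[CH:2]/C>>CC(C)[C@@H:1]1[S:8][O:7][C@H:2](C)[C@H:5]1C`

As drawn, from left to right, either reaction is a 1,3-dipolar cycloaddition of a sulfine (a thiocarbonyl oxide) to an alkene.

Both reactions start from one and the same sulfine: C1 carries an isopropyl group and one hydrogen and is doubly bonded to S8, and S8 is bonded to O7, with a formal positive charge on S8 and a formal negative charge on O7. Both alkenes have a methyl group on C5, which is doubly bonded to C2. In both reactions, two new bonds form, C1-C5 and O7-C2, and no bond is drawn as broken. C1-S8 drops to a single bond, and C5-C2 drops to a single bond. The one changed group stands on C2, an atom that receives a new bond, O7-C2. The 2-furyl member has a 2-furyl group there, a five-membered ring of four carbons and one oxygen, joined through the carbon next to that oxygen. The methyl member has a methyl group there. Each product holds a ring of five atoms, running C1, S8, O7, C2, C5, with no formal charge on S8 or O7. The isopropyl group stands on C1 and a methyl group on C5, and C2 bears the group that defines its member.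

Either member's barrier starts from the separated molecules; which barrier is the lower is said only for gaps over 1.0 kcal/mol; every barrier below is an electronic energy at B3LYP-D3(BJ)/def2-SVP; one set of geometries, from the gas phase, serves both media.

In the gas phase, the 2-furyl member has a barrier of 3.9 kcal/mol and the methyl member one of 8.7 kcal/mol: the 2-furyl member has the lower barrier, by 4.8 kcal/mol.

The 2-furyl member's barrier stands at 3.7 kcal/mol and the methyl member's at 9.5 kcal/mol in a conductor-like polarizable continuum model of toluene; between the two lies a gap of 5.8 kcal/mol, the 2-furyl member being the lower.

The change from the gas phase to the conductor-like model of toluene moves the 2-furyl member's barrier by -0.2 kcal/mol and the methyl member's by +0.8 kcal/mol; the gap between the two, counted as the methyl member's barrier less the 2-furyl member's, changes from +4.8 kcal/mol to +5.8 kcal/mol, by 1.0 kcal/mol.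

Over 436 counted pairs, made of 356 reactions of this class, barriers move by 1.2 kcal/mol in the median, gaps by 0.3 kcal/mol, each taken without its sign; in eight of ten pairs the gap moves by 0.6 kcal/mol at most; among the 297 pairs with a called gap in the gas phase the order is the same in the conductor-like model of toluene for 272, the other way round for none and too close to call for 25; the count takes in this pair too.

For a further pair of this class, the gap in the conductor-like model of toluene is estimated as the gap in the gas phase, plus or minus 0.6 kcal/mol in eight cases of ten; against a gap's 0.3 kcal/mol, a barrier's own median move is 1.2 kcal/mol: twice as much or more; these numbers leave aside how near the continuum model comes to the truth.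

For this pair the gap's move is 1.0 kcal/mol: beyond the 0.6 kcal/mol that covers eight cases of ten; the order of the two holds, with the 2-furyl member the lower in the gas phase as in the conductor-like model of toluene.

How often such an estimate holds was counted on some computed cases of the class; for further cases it may hold less often.

The def2-SVP basis is too small for the bonds of oxidised sulfur. Outside that comparison, on the same geometries, the more reliable ωB97M-V/def2-TZVP gives gas-phase barriers of 15.0 kcal/mol for the 2-furyl member and 19.2 kcal/mol for the methyl member.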